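Student: Looking at this drawn step, which molecule gives electrons to which, and how high is the climb?

Tutor: Begin with the frontier orbitals of the two molecules in `CC[C:1]#[N+:9][CH2-:3].C/[N:5]=[CH:7]/CCC#N>>CC[C:1]1=[N:9][CH2:3][N:5](C)[C@@H:7]1CCC#N`. Partner A is `[CH2-:3][N+:9]#[C:1]CC`, which bears C1, C3 and N9, and partner B is `C/[N:5]=[CH:7]/CCC#N`, which bears N5 and C7. The filled orbitals are the HOMO of partner A at -5.3 eV at B3LYP-D3(BJ)/def2-SVP and the HOMO of partner B at -7.2 eV at B3LYP-D3(BJ)/def2-SVP. The empty ones are the LUMO of partner A at -0.1 eV at B3LYP-D3(BJ)/def2-SVP and the LUMO of partner B at -0.4 eV at B3LYP-D3(BJ)/def2-SVP. Which filled orbital lies closer to which empty one across the pair? The gap from the HOMO of partner B to the LUMO of partner A at B3LYP-D3(BJ)/def2-SVP, 7.1 eV, is larger than the gap from the HOMO of partner A to the LUMO of partner B at B3LYP-D3(BJ)/def2-SVP, 4.9 eV. We will return to that pairing once the transition state is in view.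

As drawn, from left to right, this step is a 1,3-dipolar cycloaddition of a nitrile ylide to an imine.

Now read the drawing. In partner A, C1 bears an ethyl group and is triple-bonded to N9, which carries the formal positive charge, while C3 is a methylene end with the formal negative charge. In partner B, N5 bears a methyl group and is double-bonded to C7, and C7 carries a two-carbon chain ending in the cyano group. Two bonds form, C1-C7 and C3-N5. C7-N5 drops to a single bond, and C1-N9 drops from a triple to a double bond. The drawn product contains a five-membered ring.

To follow the changing bonds, note that charges are IAO charges and bond orders are Wiberg bond orders in the IAO basis, at B3LYP-D3(BJ)/def2-SVP. Three questions are open. How long are the new bonds at the transition state, how far has each come, and in which direction has charge moved by then?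

The optimised transition state, with a single imaginary frequency of 281i cm-1, has C1-C7 at 2.30 Å and C3-N5 at 2.42 Å at the transition state. The finished ring has C1-C7 measuring 1.52 Å at the product end of the path and C3-N5 measuring 1.47 Å. As for progress, C1-C7 stands at 29% of its change in bond order at the transition state, and C3-N5 stands at 22% of its change in bond order. Along the path C1-C7 and C3-N5 change together, and the path runs in one stage. Where on the path does this point lie? This is an early transition state, and on average the two forming bonds stand at 25% of their change in bond order at the transition state. Turning to the charge, partner A has given up 0.17 e of charge at the transition state, and partner B has taken up 0.17 e of charge at the transition state.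

Now for your second question. For all that comes here, unless something else is named, barriers are counted from the complex of the two partners and given in electronic energy, in the gas phase, at ωB97M-V/def2-TZVP//B3LYP-D3(BJ)/def2-SVP. The calculation gives a barrier of 11.4 kcal/mol above the complex of the two partners, in electronic energy at ωB97M-V/def2-TZVP//B3LYP-D3(BJ)/def2-SVP in the gas phase. What does it cost to bend each molecule into shape? The electronic distortion energy of partner A at B3LYP-D3(BJ)/def2-SVP in the gas phase, 10.8 kcal/mol, is larger than that of partner B, 7.5 kcal/mol. Once bent, the two meet with an electronic interaction energy of -15.4 kcal/mol between the two distorted partners at the transition state at B3LYP-D3(BJ)/def2-SVP in the gas phase. And where does the step end? The path closes with a -61.9 kcal/mol reaction energy between the minima at the two ends of the path, in electronic energy at ωB97M-V/def2-TZVP//B3LYP-D3(BJ)/def2-SVP in the gas phase.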